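The step is drawn as `COC(=O)[C:9]1=[CH:8][C@@H:1]2[C@H](OC(C)=O)C[C@H:4]1[O:2][C:5]2=O>>COC(=O)[C:9]1=[CH:4]C[C@@H](OC(C)=O)[CH:1]=[CH:8]1.O=[C:5]=[O:2]`, with a methyl ester on C9, a ring carbon bearing an acetoxy group next to C1, and a ring methylene next to C4. The step drawn here, read from left to right, is a retro-Diels-Alder loss of carbon dioxide from the bicyclic adduct of a 2-pyrone and an alkene. In the reactant `COC(=O)[C:9]1=[CH:8][C@H:1]2[C:5](=O)[O:2][C@@H:4]1C[C@H]2OC(C)=O`, C1 and C4 are the bridgeheads, each with one hydrogen, and three two-atom bridges join them. One bridge is C8 and C9, drawn with a double bond between them, and C8 carries a hydrogen. A second is the saturated pair of the acetoxy-bearing carbon and the methylene. The third is the lactone: C5, which carries the carbonyl oxygen, is bonded to C1, and O2 links C5 to C4. Each pair of bridges makes a six-membered ring. Two bonds break, C1-C5 and C4-O2, one at each end of the lactone bridge. O2-C5 rises to a double bond, giving `O=[C:5]=[O:2]`, in which C5 bears two double bonds to oxygen. In the carbocycle, C1-C8 rises to a double bond, C9-C4 rises to a double bond, and C8-C9 drops to a single bond. The new molecule `COC(=O)[C:9]1=[CH:4]C[C@@H](OC(C)=O)[CH:1]=[CH:8]1` is a cyclohexadiene in which C1 and C4 are the outer carbons of the diene, each with its one hydrogen, and C9, bearing the ester, is an inner one. Electronic energies in the gas phase, barriers from the reactant at its lowest located minimum; both levels on geometries from B3LYP-D3(BJ)/def2-SVP. -2.6 kcal/mol: by so much this step's barrier moves from B3LYP-D3(BJ)/def2-SVP, 31.6 kcal/mol, to B3LYP-D3(BJ)/def2-TZVP, 29.0 kcal/mol. The class's own record, 244 steps computed alike: a median move of -2.4 kcal/mol, eight of ten from -3.0 kcal/mol to -1.9 kcal/mol: this step lies inside that span. For a next step of this class computed alike, add the class's median to its barrier at B3LYP-D3(BJ)/def2-SVP and allow 0.6 kcal/mol either way for the barrier at B3LYP-D3(BJ)/def2-TZVP: of the steps counted, eight of ten or more bear that out. With nothing added this step's barriers at B3LYP-D3(BJ)/def2-SVP and at B3LYP-D3(BJ)/def2-TZVP lie 2.6 kcal/mol apart; the sum with the median, 29.2 kcal/mol, is 0.2 kcal/mol off, within the allowance. The 244 steps counted include this step. This step's barrier is better taken from ωB97M-V/def2-TZVP, which on the same geometries gives 37.9 kcal/mol.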